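`COC(=O)C[C@:5]12O[C@H:4]([CH:3]=[CH:2]1)[C:9](C(F)(F)F)=[C:7]2C(F)(F)F>>COC(=O)C[c:5]1o[cH:4][cH:3][cH:2]1.FC(F)(F)[C:9]#[C:7]C(F)(F)F`

`FC(F)(F)[C:9]1=[C:7](C(F)(F)F)[C@@:5]2(c3ccc(Br)cc3)O[C@@H:4]1[CH:3]=[CH:2]2>>FC(F)(F)[C:9]#[C:7]C(F)(F)F.Brc1ccc(-[c:5]2o[cH:4][cH:3][cH:2]2)cc1`

The pair shown is made of two reactions of a single class: each time, from left to right as drawn, a retro-Diels-Alder loss of an alkyne from a 7-oxanorbornadiene to a furan.

The single change between the two structures is the group on C5: (methoxycarbonyl)methyl in the (methoxycarbonyl)methyl member, 4-bromophenyl in the 4-bromophenyl member. Left-hand side of each: one bicyclic molecule with C5 and C4 as bridgeheads, linked three ways, through the ring oxygen, through C2 and C3, and through C7 and C9. C7 and C9 each carry a trifluoromethyl group. Right-hand side of each: two separate molecules, a furan with the ring atoms C5, the oxygen, C4, C3 and C2, and an alkyne with C9 and C7 as its triple-bonded carbons.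

For both members, two bonds break: C5-C7 and C4-C9. C9-C7 rises to a triple bond. C5-C2 rises to a double bond, and so does C3-C4. C2-C3 drops to a single bond.

Note on position: the group sits directly on C5, an atom whose bonds change. On the left, C5 is a bridgehead bonded to the group, the ring oxygen, C2 and C7. On the right, it is the furan carbon next to the oxygen, bonded to the group, the oxygen and C2. The alkyne carries none of the group. Attachment to C5 is through the methylene carbon in the (methoxycarbonyl)methyl member, with the ester group one atom further off. In the 4-bromophenyl member it is through a ring carbon, with the bromine para to that bond.

Structures are not part of the comparison: reactants and products are the gas-phase ones in both media; which member has the lower, that is the more negative, reaction energy is said only for differences above 1.0 kcal/mol; the reaction energies compared are electronic ones, from the single level B3LYP-D3(BJ)/def2-SVP; a reaction energy is, for both members, the difference between the separate, relaxed molecules of the two sides, left-hand side subtracted from right-hand side.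

In the gas phase the reaction energy of the (methoxycarbonyl)methyl member is 25.8 kcal/mol and that of the 4-bromophenyl member 19.9 kcal/mol, so that the 4-bromophenyl member lies 5.9 kcal/mol lower.

In a conductor-like polarizable continuum model of acetonitrile, 26.6 kcal/mol is computed as the reaction energy of the (methoxycarbonyl)methyl member, 20.7 kcal/mol as that of the 4-bromophenyl member: the 4-bromophenyl member is lower in reaction energy by 5.9 kcal/mol.

The difference, the 4-bromophenyl member's reaction energy less the (methoxycarbonyl)methyl member's, is what a formal exchange would cost or give: the 4-bromophenyl member's reaction forwards together with the (methoxycarbonyl)methyl member's backwards.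

From the gas phase to the conductor-like model of acetonitrile, +0.8 kcal/mol is the shift of the (methoxycarbonyl)methyl member's reaction energy and +0.8 kcal/mol that of the 4-bromophenyl member's; the difference is -5.9 kcal/mol both times: unchanged to the tenth.

From 157 reactions of this class 202 pairs were formed and counted: 0.4 kcal/mol is the median size of a difference's change, 1.0 kcal/mol that of a reaction energy's shift; in eight pairs out of ten the change is 0.8 kcal/mol or less; a lower member is named in the gas phase in 108 pairs; in the conductor-like model of acetonitrile that member stays lower in 99, gives way in none, and the call is too close in 9; this pair is one of the pairs counted for the class.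

For one more pair from the class, carry the difference in the gas phase over unchanged; eight times out of ten the difference in the conductor-like model of acetonitrile lies within 0.8 kcal/mol of that; of the 108 ranked pairs the ranking survives in 99; one reaction energy alone shifts by 1.0 kcal/mol in the median, at least double the 0.4 kcal/mol of a difference; the 0.8 kcal/mol reflects how the differences scatter, not how accurate the continuum model is.

In this pair the difference is the same to the tenth at both settings, within the rule's 0.8 kcal/mol; the 4-bromophenyl member stays the lower member, in the gas phase and in the conductor-like model of acetonitrile.

How often such an estimate holds was counted on some computed cases of the class; for further cases it may hold less often.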